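`N[C:2](=[CH2:4])[C:6]1(N)C[CH:1]1[CH3:9]`

Six atoms make up the ring in which everything happens here: C4, C2, C6, C1, C9 and H9. They can be traced in the starting material `N[C:2](=[CH2:4])[C:6]1(N)C[CH:1]1[CH3:9]`. C6 and C1 are two corners of a cyclopropane. C6 carries an amino group and the aminovinyl group, whose inner carbon is C2 and whose methylene end is C4. C1 carries the methyl group C9, and H9 is one of the hydrogens on that methyl. The product is the open-chain diene `N/[C:2]([CH3:4])=[C:6](/N)C[CH:1]=[CH2:9]`.

Comparing the two drawings gives the list of changes. The ring bond C6-C1 breaks, which opens the cyclopropane. H9 leaves the methyl carbon, so C9-H9 breaks, and it lands on the methylene end, so C4-H9 forms. The neighbours adjust: C1-C9 rises to a double bond, C6-C2 rises to a double bond, and C4-C2 drops to a single bond. C4 ends up as a methyl group and C9 as a vinyl end.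

That leaves several questions for anyone who wants to know what this rearrangement asks of the molecule. How high is the barrier? Where along the path does the transition state lie? Does the hydrogen let go of C9 while it is taking hold of C4, or are these separate events? Is there one stage or more than one?

Two conventions come before any numbers: bond orders are Wiberg bond orders in the IAO basis and charges are IAO charges, and unless something else is named, an energy here is an electronic energy at B3LYP-D3(BJ)/def2-SVP in the gas phase, and a barrier is counted from the minimum at the reactant end of the path.

Start near the reactant end and look at the gap the hydrogen has to cross, at its bond to the methyl carbon, and at the cyclopropane bond. In the calculation, 5% into the stretch of the path in which the bonds change, the electronic energy at B3LYP-D3(BJ)/def2-SVP in the gas phase stands at 15.3 kcal/mol above the minimum at the reactant end of the path; C4-H9 is 2.18 Å long (bond order 0.03), C9-H9 is 1.10 Å long (0.92), C6-C1 is 1.66 Å long (0.83).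

The next thing to ask about is the top of the climb. On the location of the saddle point, the transition state comes at 58% of the stretch of the path in which the bonds change, and judged by how far the bond changes have come, the transition state is central. The climb itself comes out as a 47.5 kcal/mol barrier in electronic energy above the minimum at the reactant end of the path at B3LYP-D3(BJ)/def2-SVP in the gas phase. A single-point energy on the same geometries gives a 55.5 kcal/mol barrier in electronic energy above the minimum at the reactant end of the path at ωB97M-V/def2-TZVP//B3LYP-D3(BJ)/def2-SVP in the gas phase.

Now the other side of the hill. The same three distances are worth checking again near the product end, with H9 now to be sought at C4 and the former ring carbons to be looked at for their separation. There, 99% into the stretch of the path in which the bonds change, the electronic energy at B3LYP-D3(BJ)/def2-SVP in the gas phase stands at 25.3 kcal/mol above the minimum at the reactant end of the path; C4-H9 is 1.12 Å long (bond order 0.90), C9-H9 is 2.21 Å long (0.03), C6-C1 is 2.23 Å long (0.07).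

As for the overall form of the route, the path runs in one stage.

What remains is the handover of the hydrogen between its two carbons, and the computed path shows that along the path C9-H9 and C4-H9 change together.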